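`O=[C:1]=[CH:6]Cl.CC(C)[C:3](C)=[C:7]=O>>CC(C)[C@@:3]1(C)[C:1](=O)[C@@H:6](Cl)[C:7]1=O`

`CO[CH:6]=[C:1]=O.CC(C)[C:3](C)=[C:7]=O>>CO[C@H:6]1[C:1](=O)[C@@:3](C)(C(C)C)[C:7]1=O`

The pair shown is made of two reactions of a single class: each time, from left to right as drawn, a [2+2] cycloaddition of two ketenes to a cyclobutane-1,3-dione.

The single change between the two reactions is the group on C6: a chlorine atom in the chloro member, a methoxy group in the methoxy member. The left-hand side of each reaction holds two separate ketenes. In one of them, C1 carries the ketene oxygen and C6 carries a hydrogen and the changed group. In the other, C7 carries the ketene oxygen and C3 carries a methyl group and an isopropyl group. The right-hand side of each reaction holds one molecule with a ring of four carbon atoms. That ring runs C1, C6, C7, C3 and back to C1. Two bonds form between the ketenes: C6-C7 forms, and C1-C3 forms. The carbon-carbon double bonds of the ketenes are gone: C6-C1 drops to a single bond, and C3-C7 drops to a single bond. The changed group sits directly on C6, an atom whose bonds change, on both sides of both reactions. On the left-hand side, C6 is the outer carbon of a ketene; on the right-hand side, it is the ring carbon between C1 and C7.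

Neither the level nor the medium changes: each number is a reaction energy at B3LYP-D3(BJ)/def2-SVP in the gas phase; either member's reaction energy is a difference between the separate, relaxed molecules of the two sides: right-hand side less left-hand side; lower means further towards the negative; at 1.0 kcal/mol or less apart, two reaction energies are too close to call; the four numbers rest on the structures optimised at B3LYP-D3(BJ)/def2-SVP, on which the harmonic frequencies are computed at the same level; the conditions behind a free energy are an ideal gas at 1 atm for each molecule, and 298.15 K; where two molecules become one, the free motion of two is traded for vibration in one, and the entropy so lost puts the reaction energy in free energy above the electronic one. In electronic energy the chloro member shows a reaction energy of -35.1 kcal/mol, the methoxy member one of -37.0 kcal/mol; the two differ by 1.9 kcal/mol, with the methoxy member the lower. The chloro member has a reaction energy of -18.2 kcal/mol in free energy, the methoxy member one of -19.0 kcal/mol; neither is named as the lower, since 0.8 kcal/mol is too close to call. The methoxy member's reaction energy less the chloro member's equals the energy of an exchange on paper, in which the methoxy member's reaction runs forwards and the chloro member's backwards. The step from electronic energy to free energy changes the reaction energy of the chloro member by +16.9 kcal/mol and that of the methoxy member by +18.0 kcal/mol; that takes the difference from -1.9 kcal/mol to -0.8 kcal/mol: a change of 1.1 kcal/mol. For 31 counted pairs from 32 reactions of the class, signs aside, the median is 16.9 kcal/mol for a reaction energy's shift and 0.5 kcal/mol for a difference's change, and 0.8 kcal/mol bounds the change in eight pairs out of ten; ranking is possible in electronic energy for 25 pairs: in free energy the ranking comes out the same in 24, opposite in none, too close to call in 1; this pair was itself counted for the class. For a pair of the class that was not counted, take the difference in free energy to be its value in electronic energy: within 0.8 kcal/mol of that value eight times out of ten; of the 25 ranked pairs the ranking survives in 24; for a single reaction energy the median shift is 16.9 kcal/mol: at least twice a difference's 0.5 kcal/mol; what is measured is the change of the kind of energy, not the error of the harmonic treatment. For this pair the rule is off by 1.1 kcal/mol, a miss outside the 0.8 kcal/mol that covers eight pairs in ten; and a ranking is possible in electronic energy (the methoxy member lower) but not in free energy.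

How often such an estimate holds was counted on some computed cases of the class; for further cases it may hold less often.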